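On seeing `Fc1ccc(S(NCc2ccc(cc2)C(=O)NNC(=O)[c:7]2[cH:4][cH:5]c[nH]2)(=O)=O)cc1Cl.[CH3:3]>>c1c(cc(Cl)c(c1)F)S(=O)(NCc1ccc(C(=O)NNC(=O)[C:7]2NC=[CH:5][C@H:4]2[CH3:3])cc1)=O`, the forecaster thought of the ring's aromatic pi system as the price to be paid. The drawing shows a five-membered ring with one nitrogen. C7 stands next to that nitrogen and carries a carbonyl group, and C4 lies between C7 and C5. In the product C3 is bonded to C4, and C7 is drawn as the radical centre. The change drawn is an attack of a small carbon radical at a carbon of a five-membered aromatic ring.

The forecaster reasoned that the loss of the ring's aromatic system would cost less than in a benzene ring. The strong new carbon-carbon bond should more than repay that cost. The forecaster judged that the radical at C7 would be particularly well stabilised because it would sit between a nitrogen lone pair donor and a carbonyl acceptor. The forecaster reasoned by comparison with methyl addition to a simple arene. The weaker ring and the stabilised radical should lower that barrier a little, though attack at a beta carbon should benefit less directly than attack next to nitrogen. Weak dispersion attraction between the methyl radical and so large a molecule might trim the barrier a little further. The forecaster concluded that the barrier would lie somewhat under the arene value. The transition state should be early for these reasons. The forecaster expected the forming C4-C3 bond to be long there, close to the usual value for methyl additions to unsaturated carbons and slightly longer than for benzene.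

The zero is the isolated molecules, in gas-phase electronic energy. The origin of both energies and geometries is a neural network potential, OrbMol v2.

The computed step has a barrier of 8.0 kcal/mol. The blind forecast of 7.5 kcal/mol for the barrier lies 0.5 kcal/mol under the calculated value. The energy balance of the step is a -20.6 kcal/mol reaction energy between the separate, relaxed molecules of both sides. The barrier comes from a single initial conformer.

Turning to the geometry, around C4 the ring has a C7-C4 distance of 1.38 Å at the path's start and C4-C5 measuring 1.41 Å in the path's first minimum. The same bonds appear as C7-C4 measuring 1.41 Å at the saddle point and C4-C5 measuring 1.44 Å at the transition state. The third geometry has C7-C4 measuring 1.51 Å at the product end and C4-C5 measuring 1.51 Å at the end of the path, alongside C4-C3 measuring 1.54 Å at the product end. The forming bond, for its part, shows C4-C3 measuring 2.21 Å in the transition structure. The guess of 2.32 Å for C4-C3 is 0.11 Å longer than the calculated value. The potential mimics ωB97M-V in def2-TZVPD. One shift fitted to DFT on like steps raised the energy of the separated reactants by four tenths of a kcal/mol.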